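Student: How high is the barrier for `C[C:7](/N=[CH:4]/[NH2:6])=[CH:1]/[CH3:2]>>C[C:7]1([CH:1]=[CH2:2])N=[CH:4]1.[NH3:6]`, and what does its transition state look like?

Tutor: Let me begin with somebody who saw only the drawn structures and had to answer your question without a calculation. The forecaster thought at once of a fragmentation in which everything happens in a single step. The forecaster reasoned that the new ring would be costly to close. It reasoned that a three-membered ring with a double bond inside it should demand much energy. The methyl hydrogen was thought to be reluctant to leave its carbon, and the forecaster argued that the atoms would have to curl round considerably before the hydrogen could reach the nitrogen. The forecaster judged that cutting the amino group off its carbon would also be expensive while the nitrogen had only partly received the hydrogen. In the forecaster's view the helping effects of the methyl group and of the growing vinyl group would count for little against these costs. From all this a high barrier was expected. The forecaster inferred that the transition state should look like the products. It reasoned that the bond from the methyl carbon to its hydrogen would be well stretched, and that the bond to the departing nitrogen would be substantially broken.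

Now read the structures yourself before any number comes in. The reactant is `C[C:7](/N=[CH:4]/[NH2:6])=[CH:1]/[CH3:2]`, and the products are `C[C:7]1([CH:1]=[CH2:2])N=[CH:4]1` and `[NH3:6]`. H2 starts on C2 and ends on N6. That means C2-H2 breaks and N6-H2 forms. The amino nitrogen leaves its carbon, which means N6-C4 breaks. The ring appears where C7-C4 forms, and it has three members, namely C7, C4 and the unlabelled nitrogen that already joins them. C2-C1 rises to a double bond and C7-C1 drops to a single bond, so the methyl end becomes a vinyl group on C7. The reacting atoms make up a ring of six atoms at the transition state.

What does the geometry of that point look like? The calculation gives 1.60 Å for C7-C4 and 1.29 Å for N6-H2 and 1.47 Å for N6-C4 and 1.46 Å for C2-H2 at the transition state. For scale on the two bonds that break, the starting structure has N6-C4 at 1.37 Å at the reactant end of the path and C2-H2 at 1.11 Å. For the two new bonds, the calculation ends with C7-C4 at 1.46 Å at the product end of the path and N6-H2 at 1.02 Å.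

Lengths tell only part of the story, and bond orders tell how far each bond has gone. A word on terms: by bond order is meant the Wiberg bond order in the IAO basis, by charge the IAO charge, at B3LYP-D3(BJ)/def2-SVP. For the ring closure the calculation finds that C7-C4 has covered 73% of the way to its product bond order at the transition state. For the departing nitrogen it finds that N6-C4 has covered 23% of the way to its product bond order. The hydrogen is in transit, and C2-H2 has covered 60% of the way to its product bond order, while N6-H2 has covered 52% of the way to its product bond order. As for the sequence, along the path N6-C4 lags behind C7-C4, and along the path C2-H2 and N6-H2 change together. Over the whole set, on average the four forming and breaking bonds stand at 52% of their change in bond order at the transition state.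

Only now do we need energies, and their convention comes before them: the level is ωB97M-V/def2-TZVP//B3LYP-D3(BJ)/def2-SVP in the gas phase and the energies are given in electronic energy, unless something else is named; a barrier is counted from the minimum at the reactant end of the path. The calculation gives a barrier of 84.3 kcal/mol in electronic energy above the minimum at the reactant end of the path at ωB97M-V/def2-TZVP//B3LYP-D3(BJ)/def2-SVP in the gas phase. The far end of the path lies at a reaction energy of 46.5 kcal/mol in electronic energy between the minima at the two ends of the path at ωB97M-V/def2-TZVP//B3LYP-D3(BJ)/def2-SVP in the gas phase. How does the climb depend on the functional? The calculation shows that on this one geometry the barrier in electronic energy above the minimum at the reactant end of the path in the gas phase comes to 84.2 kcal/mol at B3LYP-D3(BJ)/def2-SVP, 82.3 kcal/mol at M06-2X/def2-TZVP and 84.3 kcal/mol at ωB97M-V/def2-TZVP.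

That leaves the four items of the forecast, taken one at a time. On the height of the barrier, the blind forecast of 65.0 kcal/mol for the barrier in electronic energy above the minimum at the reactant end of the path at ωB97M-V/def2-TZVP//B3LYP-D3(BJ)/def2-SVP in the gas phase came out 19.3 kcal/mol too low. On the place of the transition state along the path, the blind forecast that the transition state would be late does not hold: the transition state is central. On the bond to the leaving nitrogen, the blind forecast of 1.90 Å for N6-C4 at the transition state came out 0.43 Å too long. On the bond to the migrating hydrogen, the forecast of 1.40 Å for C2-H2 came out 0.06 Å too short, which counts as a hit.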